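`CC(C)(C)[C:4]#[N+:3][CH2-:9].CC(=O)[C:8]#[CH:2]`

Two bonds to make, C4-C8 and C9-C2, and none to break as drawn: `CC(C)(C)[C:4]#[N+:3][CH2-:9].CC(=O)[C:8]#[CH:2]>>CC(=O)[C:8]1=[CH:2][CH2:9][N:3]=[C:4]1C(C)(C)C`. The step drawn here, read from left to right, is a 1,3-dipolar cycloaddition of a nitrile ylide to an alkyne. The left side has two molecules. The ylide `[CH2-:9][N+:3]#[C:4]C(C)(C)C` is a chain of C4, N3 and C9. C4 carries a tert-butyl group and has a triple bond to N3, the middle atom, which bears a formal positive charge. C9 is a methylene end with two hydrogens and a formal negative charge. The alkyne `[CH:2]#[C:8]C(C)=O` has a triple bond between C8 and C2: C8 carries an acetyl group, and C2 is the terminal carbon with one hydrogen. The right side is one neutral molecule, `CC(=O)[C:8]1=[CH:2][CH2:9][N:3]=[C:4]1C(C)(C)C`, with a five-membered ring of C8, C2, C9, N3 and C4. The new bond C4-C8 joins the carbon bearing the tert-butyl group to the carbon bearing the acetyl group. The new bond C9-C2 joins the methylene carbon to the terminal alkyne carbon. C8-C2, triple in the alkyne, stands as a double bond in the ring. The triple bond of the ylide stands as a double bond between N3 and C4. C9 is the one ring atom outside those two double bonds. All energies are electronic energies in the gas phase; only the level of the energy changes: the geometries are those of B3LYP-D3(BJ)/def2-SVP; a reaction energy is the difference between the separate, relaxed molecules of the two sides. This step's reaction energy is -87.8 kcal/mol at B3LYP/def2-SVP and -96.2 kcal/mol at B3LYP-D3(BJ)/def2-SVP, a shift of -8.4 kcal/mol. Among the 296 steps counted for this class, the shift has a median of -7.3 kcal/mol, eight of ten from -9.4 kcal/mol to -5.8 kcal/mol; among those counted, this step lies inside that span. On a further step of the class, take 7.3 kcal/mol off its reaction energy at B3LYP/def2-SVP to estimate the one at B3LYP-D3(BJ)/def2-SVP, give or take 2.1 kcal/mol, as far as that span reaches from the median; such a margin covers the move from one level to the other and says nothing of the error left at the second. Applied to this step, the rule turns -87.8 kcal/mol into -95.1 kcal/mol (less 7.3 kcal/mol); the calculation at B3LYP-D3(BJ)/def2-SVP has -96.2 kcal/mol; the difference, 1.1 kcal/mol, is inside the margin.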